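Question: for the addition of `[CH2:8]=[CH:5][CH:3]=[CH2:1]` to `[CH2:7]=[CH:9]C(=O)N(C)C`, what does "the barrier" mean, and which numbers may carry that name?

The bonds change within a ring of six atoms, made of C1, C3, C5 and C8 of the diene and C7 and C9 of the acrylamide. The whole step is `[CH2:8]=[CH:5][CH:3]=[CH2:1].CN(C)C(=O)[CH:9]=[CH2:7]>>CN(C)C(=O)[C@H:9]1[CH2:1][CH:3]=[CH:5][CH2:8][CH2:7]1`. Two bonds form, C8-C7 and C1-C9, and they close a six-membered ring in the product `CN(C)C(=O)[C@H:9]1[CH2:1][CH:3]=[CH:5][CH2:8][CH2:7]1`. C5-C3 rises to a double bond. C8-C5, C3-C1 and C7-C9 each drop to a single bond. The diene reacts in its s-cis form and the transition state is endo. There is one saddle point, then, and the open questions are these. How high does it stand above the two molecules? How does that height depend on the kind of energy quoted? How does it depend on the level of theory applied to the same geometries?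

A convention comes before any number: energies are given in electronic energy at ωB97M-V/def2-TZVP//B3LYP-D3(BJ)/def2-SVP in the gas phase, unless something else is named, and a barrier is counted from the separated molecules. In that convention the calculation finds a 17.0 kcal/mol barrier in electronic energy above the separated molecules at ωB97M-V/def2-TZVP//B3LYP-D3(BJ)/def2-SVP in the gas phase.

Now the kind of energy. With the vibrational ground state included, going from electronic energy to electronic energy with zero-point energy at B3LYP-D3(BJ)/def2-SVP in the gas phase raises the barrier, counted from the separated molecules, by 2.2 kcal/mol. The corresponding value is a 19.2 kcal/mol barrier in electronic energy with zero-point energy above the separated molecules at ωB97M-V/def2-TZVP//B3LYP-D3(BJ)/def2-SVP in the gas phase. The thermal terms lead to an 18.0 kcal/mol barrier in enthalpy above the separated molecules at ωB97M-V/def2-TZVP//B3LYP-D3(BJ)/def2-SVP in the gas phase. Then comes the free energy, for which the same saddle point has a 32.5 kcal/mol barrier in free energy (harmonic, 1 atm) above the separated molecules at ωB97M-V/def2-TZVP//B3LYP-D3(BJ)/def2-SVP in the gas phase. As a shift, going from electronic energy to free energy (harmonic, 1 atm) at B3LYP-D3(BJ)/def2-SVP in the gas phase raises the barrier, counted from the separated molecules, by 15.5 kcal/mol. What does the other treatment of the low modes give? The answer is a 32.6 kcal/mol barrier in free energy (low modes after Grimme, 1 atm) above the separated molecules at ωB97M-V/def2-TZVP//B3LYP-D3(BJ)/def2-SVP in the gas phase.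

The free energies so far refer to a gas at a standard pressure. The standard state used for dissolved species is a fixed concentration of one mole per litre for every species. In that standard state and with harmonic modes, the computed value is a 30.6 kcal/mol barrier in free energy (harmonic, 1 M) above the separated molecules at ωB97M-V/def2-TZVP//B3LYP-D3(BJ)/def2-SVP in the gas phase.

Next the level of theory, with the geometries kept as they are. Side by side, the barrier in electronic energy above the separated molecules in the gas phase, always with the saddle point and the minima on both sides as optimised at B3LYP-D3(BJ)/def2-SVP, comes to 10.3 kcal/mol at B3LYP-D3(BJ)/def2-SVP, 8.5 kcal/mol at PBE0-D3(BJ)/def2-SVP, 11.3 kcal/mol at PBE0-D3(BJ)/def2-TZVP, 14.3 kcal/mol at ωB97X-D/def2-SVP and 17.0 kcal/mol at ωB97M-V/def2-TZVP. Each can also be set against the geometry's own level. For one functional, in electronic energy in the gas phase, the change from B3LYP-D3(BJ)/def2-SVP to PBE0-D3(BJ)/def2-SVP//B3LYP-D3(BJ)/def2-SVP lowers the barrier, counted from the separated molecules, by 1.9 kcal/mol. With the other basis set, in electronic energy in the gas phase, the change from B3LYP-D3(BJ)/def2-SVP to PBE0-D3(BJ)/def2-TZVP//B3LYP-D3(BJ)/def2-SVP moves the barrier, counted from the separated molecules, by 1.0 kcal/mol, which counts as about the same. For a further functional, in electronic energy in the gas phase, the change from B3LYP-D3(BJ)/def2-SVP to ωB97X-D/def2-SVP//B3LYP-D3(BJ)/def2-SVP raises the barrier, counted from the separated molecules, by 3.9 kcal/mol.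

Which number is left to quote as a free energy at the concentration standard state with the low modes treated after Grimme? The calculation yields a 30.7 kcal/mol barrier in free energy (low modes after Grimme, 1 M) above the separated molecules at ωB97M-V/def2-TZVP//B3LYP-D3(BJ)/def2-SVP in the gas phase.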